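`COc1cccc([C:9]2=[CH:6][CH:3]=[CH:7][C@@H:5]2[SiH3:4])c1`

A: The five-membered carbon ring carries two groups. C5 bears the silyl group and one hydrogen, and its ring neighbour C9 bears the methoxyphenyl group. The step as drawn is `COc1cccc([C:9]2=[CH:6][CH:3]=[CH:7][C@@H:5]2[SiH3:4])c1>>COc1cccc([C@@:9]2([SiH3:4])[CH:6]=[CH:3][CH:7]=[CH:5]2)c1`.

B: What has to change between the two sides?

A: Si4-C9 forms and Si4-C5 breaks. In the ring as drawn, C5-C7 and C6-C3 rise to double bonds, and C9-C6 and C3-C7 drop to single bonds. So C9 ends up carrying both the silyl group and the aryl group. The step drawn here, read from left to right, is a [1,5]-sigmatropic shift of a silyl group around a cyclopentadiene ring.

B: Take the forecast next, from the structures alone.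

A: The forecaster reasoned that the long and weak bond from silicon to carbon would let the group move easily. The aryl group on C9 should lower the barrier somewhat by stabilising partial positive character on the diene part of the ring. The forecaster judged the height of the barrier from these two arguments.

B: The forecaster would also have to place the transition state.

A: Taking the arene out of conjugation with the diene should raise the product energy. The forecaster concluded that the transition state would lie past the midpoint and be late.

B: And the sequence of the two bonds would need a call too.

A: Silicon would have to keep partial bonding to both carbons throughout, so the forecaster concluded that the two bonds would change together. The forecaster pictured one stage with one bridged transition state and no intermediate.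

B: Give me the convention, then the calculation.

A: What follows is electronic energy at B3LYP-D3(BJ)/def2-SVP in the gas phase wherever nothing else is named, with each barrier counted from the minimum at the reactant end of the path. The charges are IAO charges and the bond orders are of Wiberg's kind, in the IAO basis.

B: Where does Si4 stand between C5 and C9 on the climb?

A: At 1% of the stretch of the path in which the bonds change the electronic energy at B3LYP-D3(BJ)/def2-SVP in the gas phase is 3.1 kcal/mol above the minimum at the reactant end of the path, with Si4-C9 at 2.60 Å (bond order 0.06), Si4-C5 at 1.94 Å (0.78).

B: Where does the transition state lie?

A: The transition state comes at 56% of the stretch of the path in which the bonds change. The blind forecast that the transition state would be late does not hold: the two forming and breaking bonds have made 53% of their change in bond order at the transition state, on average: by that measure (under 40% early, over 60% late) it is central; where it lies on the way, in per cent of the stretch, is another measure.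

B: Do Si4-C5 and Si4-C9 change in step?

A: Si4-C9 is half changed at 55% of the stretch of the path in which the bonds change, and Si4-C5 is half changed at 54% of that stretch. The blind forecast that the two bonds would change together along the path is left without a verdict here.

B: How high is the saddle point?

A: The calculation puts a barrier of 14.4 kcal/mol in electronic energy above the minimum at the reactant end of the path at ωB97M-V/def2-TZVP//B3LYP-D3(BJ)/def2-SVP in the gas phase beside a barrier of 17.0 kcal/mol in electronic energy above the minimum at the reactant end of the path at B3LYP-D3(BJ)/def2-SVP in the gas phase. The blind forecast of 14.0 kcal/mol for the barrier in electronic energy above the minimum at the reactant end of the path at B3LYP-D3(BJ)/def2-SVP in the gas phase was 3.0 kcal/mol too low.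

B: And the shape of the path?

A: The blind forecast that the path would run in one stage holds: the path has a single stage.

B: What stands at Si4 near the close of the stretch?

A: At 97% of the stretch of the path in which the bonds change the electronic energy at B3LYP-D3(BJ)/def2-SVP in the gas phase is 9.1 kcal/mol above the minimum at the reactant end of the path, with Si4-C9 at 1.97 Å (bond order 0.70), Si4-C5 at 2.54 Å (0.09). The step carries a reaction energy of 7.4 kcal/mol in electronic energy between the minima at the two ends of the path at B3LYP-D3(BJ)/def2-SVP in the gas phase.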